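For the step `C[C:2](=O)[O:6]/[CH:5]=[CH:8]\[CH:9]=[N:3]\c1ccoc1>>C[C:2](=O)[N:3](c1ccoc1)/[CH:9]=[CH:8]\[CH:5]=[O:6]`, how high is the barrier, how long are the two bonds at the acetyl carbon at the transition state, and where on the path does that transition state stand?

The forecaster could see the structures, the bonds that change, the level and the medium, and it could see no number of the calculation. The drawing shows an acetyl group whose carbon C2 is bound to O6. O6 is bound to C5, C5 is double-bonded to C8, C8 is joined to C9, and C9 is double-bonded to N3, which carries the furan ring. In the product C2 is bound to N3, and the chain ends in an aldehyde at C5. The step drawn here, read from left to right, is a 1,5-shift of an acyl group from oxygen to nitrogen. N3-C2 forms and O6-C2 breaks. C5-O6 rises to a double bond and C9-C8 gains double-bond character, while N3-C9 and C8-C5 each drop to a single bond.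

The forecaster pictured N3 attacking C2 across the three-carbon bridge. It expected a roughly tetrahedral carbon at C2 with both N3 and O6 partially bonded. The forecaster mistakenly argued that the lone pair of N3, which in fact lies in the imine plane and is orthogonal to the N3-C9 π bond, would be delocalized into the furan ring and the adjacent double bond, and that this would weaken its attack on C2. It reasoned that the barrier would lie above that of a simple amine acyl transfer. The forecaster judged O6 a good leaving group, since the electrons left behind would become a conjugated enal carbonyl. The forecaster reasoned that the medium would offer no stabilization of charge separation, and that bond making and bond breaking should be of comparable extent. It expected N3-C2 to be stretched to a length typical for a nitrogen approaching a carbonyl carbon at the saddle, and it expected O6-C2 to be lengthened from its ester value. The forecaster concluded that both distances would be intermediate, and that the transition state would sit centrally along the path.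

The calculation locates a saddle point with a single imaginary frequency of 328i cm-1; of the stretching of the two forming and breaking bonds in the imaginary mode, N3-C2 makes up 66%. The optimised structures have N3-C2 at 1.44 Å at the product end of the path and N3-C2 at 1.86 Å at the transition state. The forecast of 1.95 Å for N3-C2 came out 0.09 Å too long, which counts as a hit. The leaving side shows O6-C2 at 1.39 Å at the reactant end of the path and O6-C2 at 1.61 Å at the transition state. The forecast of 1.80 Å for O6-C2 came out 0.19 Å too long.

By bond order is meant the Wiberg bond order in the IAO basis, by charge the IAO charge, at B3LYP-D3(BJ)/def2-SVP. How far have the bonds changed at the transition state? The two bonds at the acetyl carbon carry an N3-C2 bond order of 0.46 at the transition state and an O6-C2 bond order of 0.62. Along the chain from N3 to O6 stand an N3-C9 bond order of 1.58 and a C8-C5 bond order of 1.50. The same chain has a C9-C8 bond order of 1.27 and a C5-O6 bond order of 1.31. In terms of progress, N3-C2 stands at 46% of its change in bond order, and O6-C2 stands at 37% of its change in bond order. The two forming and breaking bonds have made 41% of their change in bond order on average. The blind forecast that the transition state would be central holds: the transition state is central.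

The charges at the three reacting atoms come next. The nitrogen has a charge of -0.27 e on N3 at the reactant end of the path and a charge of -0.18 e on N3 at the transition state. The oxygen side has a charge of -0.32 e on O6 at the reactant end of the path and a charge of -0.35 e on O6 at the transition state. The acetyl carbon shows a charge of 0.54 e on C2 at the reactant end of the path and a charge of 0.51 e on C2 at the transition state.

That leaves the energies. Energies are given in electronic energy at ωB97M-V/def2-TZVP//B3LYP-D3(BJ)/def2-SVP in the gas phase, unless something else is named, and a barrier is counted from the minimum at the reactant end of the path. The step as a whole gives a -2.9 kcal/mol reaction energy in electronic energy between the minima at the two ends of the path at ωB97M-V/def2-TZVP//B3LYP-D3(BJ)/def2-SVP in the gas phase. How high is the climb to the saddle point? The barrier in electronic energy above the minimum at the reactant end of the path in the gas phase, always with the saddle point and the minima on both sides as optimised at B3LYP-D3(BJ)/def2-SVP, comes to 10.3 kcal/mol at B3LYP-D3(BJ)/def2-SVP, 9.1 kcal/mol at PBE0-D3(BJ)/def2-SVP, 11.6 kcal/mol at ωB97X-D/6-311+G(d,p), 12.6 kcal/mol at ωB97X-D/def2-TZVP and 12.3 kcal/mol at ωB97M-V/def2-TZVP. The blind forecast of 27.0 kcal/mol for the barrier in electronic energy above the minimum at the reactant end of the path at ωB97M-V/def2-TZVP//B3LYP-D3(BJ)/def2-SVP in the gas phase came out 14.7 kcal/mol too high.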